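`N#C[C:8]1=[CH:5][CH:3]=[CH:9]C1.COC[C:7](C)=[S:6]`

Which bonds have to be made and broken between C9, C7, C8 and S6 in `N#C[C:8]1=[CH:5][CH:3]=[CH:9]C1.COC[C:7](C)=[S:6]>>COC[C@@:7]1(C)[C@H:9]2C[C@:8](C#N)([CH:5]=[CH:3]2)[S:6]1`? As drawn, from left to right, this step is a hetero-Diels-Alder reaction of a diene with a thiocarbonyl compound. Two bonds form, C9-C7 and C8-S6, and every atom of both molecules stays in the product.

What do the two molecules bring to these bonds? The diene `N#C[C:8]1=[CH:5][CH:3]=[CH:9]C1` is a five-membered carbon ring with double bonds at C5-C8 and C9-C3 and a methylene carbon joining C8 to C9. C8 carries the cyano group and C9 a hydrogen. The thiocarbonyl compound `COC[C:7](C)=[S:6]` has its double bond at C7-S6, and C7 bears a methyl group and a methoxymethyl group.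

Which other bonds change? C7-S6, C9-C3 and C5-C8 each drop to a single bond, and C3-C5 rises to a double bond.

What is new in the product `COC[C@:7]1(C)[S:6][C@@:8]2(C#N)[CH:5]=[CH:3][C@@H:9]1C2`? S6 now links C7 to C8, and with C9-C7 this closes a bicyclic skeleton in which the methylene carbon bridges C8 and C9. C8 bears S6 beside its cyano group, and C7 bears S6 and C9 beside its methyl and methoxymethyl groups.

Gas phase, electronic energies, barriers from the separated molecules; the geometries come from B3LYP-D3(BJ)/def2-SVP. This step's barrier is 10.0 kcal/mol at M06-2X/def2-TZVP and 10.2 kcal/mol at ωB97M-V/def2-TZVP: it moves by +0.2 kcal/mol. In its class 148 steps are computed alike, median move +0.6 kcal/mol; eight of ten are found in the span from -0.5 kcal/mol to +1.2 kcal/mol: this step lies inside that span. A median move of +0.6 kcal/mol is less than the scatter around it: the allowance counts for more than the median; for a next step computed alike expect the barrier at ωB97M-V/def2-TZVP within 1.1 kcal/mol of its barrier at M06-2X/def2-TZVP plus the class's median: for eight of ten or more of the counted steps the allowance was enough. Left as it stands, this step's 10.0 kcal/mol at M06-2X/def2-TZVP lies 0.2 kcal/mol from its barrier at ωB97M-V/def2-TZVP; with the median added the sum reads 10.6 kcal/mol and misses by 0.4 kcal/mol: within the allowance; for this one step adding the median widens the miss. The 148 steps counted do not include this step.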